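Look at what sits on the reacting atoms in this reaction as drawn: `c1ccc([N-:9][N+:4]#[CH:5])cc1.COCC[C:7]#[CH:6]>>COCC[c:7]1[n:9](-c2ccccc2)[n:4][cH:5][cH:6]1`. The step drawn here, read from left to right, is a 1,3-dipolar cycloaddition of a nitrile imine to an alkyne. What do you see on the nitrile imine? N9 carries a phenyl group and the formal negative charge, N4 carries the formal positive charge, and C5, at the far end of the triple bond from N4, bears one hydrogen. And on the alkyne? It is a terminal alkyne: C6 bears a hydrogen, while C7 bears a two-carbon chain that ends in a methyl ether, a methoxyethyl group. Which atoms meet? You join the two ends of the nitrile imine to the two alkyne carbons: C5-C6 forms as a new bond, and N9-C7 forms as a new bond. That pairing places the phenyl-bearing nitrogen beside the chain-bearing carbon. What becomes of the two triple bonds? In the product, C5-N4 and C6-C7 are each drawn as bonds of a ring, and the formal charges are gone. What do you get? A pyrazole, a five-membered ring that runs C7, N9, N4, C5, C6 and back to C7. Every structure stays as optimised in the gas phase; a solvent model changes the energy alone; the barriers told here are electronic energies, all at B3LYP-D3(BJ)/def2-SVP; each barrier stands above the separated molecules. This step's barrier is 4.3 kcal/mol in the gas phase and 5.2 kcal/mol in a conductor-like polarizable continuum model of toluene; that makes a shift of +0.9 kcal/mol. With 341 steps of this class counted, the same change of medium shifts the barrier by +1.2 kcal/mol in the median, and by +0.8 kcal/mol to +1.7 kcal/mol in eight of ten; this step, itself counted, lies within that span. As for a further step of this class, the estimate of the barrier in the conductor-like model of toluene is the value in the gas phase plus 1.2 kcal/mol; that estimate has a margin of 0.5 kcal/mol, the farthest that the span runs from its median; such a margin leaves the continuum model's own error aside. With this step's own numbers the rule reads 4.3 kcal/mol plus 1.2 kcal/mol, or 5.5 kcal/mol; the calculation in the conductor-like model of toluene gives 5.2 kcal/mol; the two lie 0.3 kcal/mol apart, inside the margin; had nothing been added, 0.9 kcal/mol would lie between the two.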